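Here is today's step; read it with me as it is drawn: `c1ccc(O[C@@H:3]([CH2:6][CH:4]=[CH2:2])[CH:5]=[CH2:7])cc1>>c1ccc(O/[CH:3]=[CH:5]/[CH2:7][CH2:2][CH:4]=[CH2:6])cc1`.

What sits on the reacting atoms? Start at C3. It carries a phenoxy group, joined through its oxygen, along with one hydrogen, and its two carbon neighbours are C5 and C6, which makes C3 a stereocentre as drawn. C5 is the inner carbon of a vinyl group, and C7 is the terminal methylene of that vinyl group. C6 is a methylene group joined to C4, and C4 is double-bonded to C2, another terminal methylene. Which of the six reacting carbons bears a group beyond hydrogen and the chain itself? Only C3, and the benzene ring of the phenoxy group carries nothing further. Now walk along the chain: C2, C4, C6, C3, C5, C7. That is six carbons in a row with a double bond at each end.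

The step drawn here, read from left to right, is a Cope rearrangement.

What happens to that chain? Its two ends meet: C2-C7 forms, as a new bond. At the centre of the chain, C6-C3 breaks. The double bonds shift to match. C4-C6 rises to a double bond, and C3-C5 rises to a double bond. C2-C4 drops to a single bond, and C5-C7 drops to a single bond.

And where does the phenoxy group end up? It stays on C3. The carbon-oxygen bond there is untouched. C3 now carries that oxygen on a double bond to C5, and the product is drawn with the oxygen and C7 trans across C3-C5. The stereocentre of the reactant is gone. C3 now has three neighbours. C7 and C2 have become two adjacent methylene groups inside the new chain, and C6 has become the terminal methylene at its other end. Read the product in order and you get C3, C5, C7, C2, C4, C6: again six carbons in a row, again with a double bond at each end.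

What shape do the reacting atoms take between those two structures? At the saddle point, the calculation has C2, C4, C6, C3, C5 and C7 in a ring of six atoms, and that ring is a boat.

Energies are electronic, at B3LYP-D3(BJ)/def2-SVP in the gas phase, counted from the minimum at the reactant end of the path; how far a bond has come means the share made of its change in Wiberg bond order between the path's two ends. The barrier comes to 37.6 kcal/mol, the reaction energy to -3.2 kcal/mol. At the saddle point C2-C7 measures 2.29 Å (bond order 0.35) and C6-C3 measures 2.27 Å (bond order 0.36). On the mean the two forming and breaking bonds have come 49% of their way at the saddle point; the 509 steps of its class computed alike show a median of 49%, eight of ten between 47% and 53%: this step lies inside that span. Up to a reaction energy of -2.0 kcal/mol, their median, these steps make up the half with the lower reaction energies, with saddle points at a median of 48%; the other half at 50%: in this class the bonds have come less far at the saddle points of the steps with the lower reaction energies; this step is of the half with the lower reaction energies. Its class beside two others computed alike, in the order of their median reaction energies; each gives that median and the median of how far the bonds have come at the saddle points: a 1,3-dipolar cycloaddition of a sulfine (a thiocarbonyl oxide) to an alkyne, 405 steps: -57.5 kcal/mol, 30%; a rearrangement of an isocyanide to a nitrile, 195 steps: -19.3 kcal/mol, 61%; this step's class, 509 steps: -2.0 kcal/mol, 49%. A next step of this step's class has 4 points to allow for around the class's median: eight of ten or more of its steps keep within that; less far the lower that next step's reaction energy. On the same geometries the more reliable ωB97M-V/def2-TZVP gives this step a barrier of 46.3 kcal/mol. At ωB97M-V/def2-TZVP the median reaction energy for the 1,3-dipolar cycloaddition of a sulfine to an alkyne would be about -50 kcal/mol in place of -57.5 kcal/mol.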